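In `C[CH-:3][NH+:2]=[CH2:7].C/[CH:5]=[CH:8]\N>>C[CH:5]1[CH2:7][NH:2][CH:3](C)[CH:8]1N` I have to make two bonds: C8-C3 forms, and C5-C7 forms. C8-C5 drops to a single bond. C7-N2 drops to a single bond. Nothing else needs my attention yet.

I read the left side now. C3 carries a methyl group and the formal negative charge. N2 carries a hydrogen and the formal positive charge. C7 is a methylene end. In the partner, C5 carries a methyl group and C8 carries an amino group. On the right, C3, N2, C7, C5 and C8 make a ring of five atoms. So I treat this as one step with one saddle point. There, the reacting atoms form a ring of five atoms.

I fix the structures next. The saddle point and the minima on both sides were optimised at B3LYP-D3(BJ)/def2-SVP in the gas phase. Every other level is a single point on those structures. I have three questions. How high is the barrier at the level of the geometry? What does each other level give on the same structures? How large is each shift?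

I settle the convention: barriers are counted from the separated molecules; unless something else is named they are given in electronic energy, in the gas phase, at B3LYP-D3(BJ)/def2-SVP. The level of the geometry gives a barrier of 5.0 kcal/mol in electronic energy above the separated molecules at B3LYP-D3(BJ)/def2-SVP in the gas phase. That is my reference.

Now the other levels, one at a time. I start with the level that keeps the same basis set. That single point gives a barrier of 13.5 kcal/mol in electronic energy above the separated molecules at B3LYP/def2-SVP//B3LYP-D3(BJ)/def2-SVP in the gas phase. For the shift, in electronic energy in the gas phase, the change from B3LYP-D3(BJ)/def2-SVP to B3LYP/def2-SVP//B3LYP-D3(BJ)/def2-SVP raises the barrier, counted from the separated molecules, by 8.5 kcal/mol.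

Two levels remain, and both use another basis set. I take the first of them. The single point there yields a barrier of 6.5 kcal/mol in electronic energy above the separated molecules at M06-2X/def2-TZVP//B3LYP-D3(BJ)/def2-SVP in the gas phase. For its shift, in electronic energy in the gas phase, the change from B3LYP-D3(BJ)/def2-SVP to M06-2X/def2-TZVP//B3LYP-D3(BJ)/def2-SVP raises the barrier, counted from the separated molecules, by 1.5 kcal/mol.

I close with the last level. On the same structures I find a barrier of 6.6 kcal/mol in electronic energy above the separated molecules at ωB97M-V/def2-TZVP//B3LYP-D3(BJ)/def2-SVP in the gas phase. As for the shift, in electronic energy in the gas phase, the change from B3LYP-D3(BJ)/def2-SVP to ωB97M-V/def2-TZVP//B3LYP-D3(BJ)/def2-SVP raises the barrier, counted from the separated molecules, by 1.6 kcal/mol.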